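Which bonds have to be made and which broken, between which labelled atoms, in the step `C[C:4]#[N+:6][O-:8].FC(F)(F)/[N:5]=[CH:7]/c1ccccc1>>C[C:4]1=[N:6][O:8][C@H:7](c2ccccc2)[N:5]1C(F)(F)F`, and what sits at the reacting atoms as drawn?

As drawn, from left to right, this step is a 1,3-dipolar cycloaddition of a nitrile oxide to an imine.

Two bonds have to be made, C4-N5 and O8-C7, and no bond breaks outright. C4-N5 joins the carbon of the nitrile oxide to the nitrogen of the imine. O8-C7 joins the oxygen of the nitrile oxide to the carbon of the imine. One reactant, `C[C:4]#[N+:6][O-:8]`, is the nitrile oxide: C4 carries a methyl group and is drawn triply bonded to N6, N6 bears a formal positive charge, and O8, attached to N6, bears a formal negative charge. The other reactant, `FC(F)(F)/[N:5]=[CH:7]/c1ccccc1`, is the imine: N5 is drawn doubly bonded to C7, N5 carries a trifluoromethyl group, and C7 carries a phenyl group and one hydrogen. The product, `C[C:4]1=[N:6][O:8][C@H:7](c2ccccc2)[N:5]1C(F)(F)F`, has a five-membered ring made of two carbons, two nitrogens and one oxygen. Its ring runs from C4 to N6, O8, C7 and N5, and back to C4. The C4-N6 link, triple on the left of the reaction, is drawn double on the right. N5-C7 drops to a single bond. N6 and O8 carry no formal charge in the product. N5 there has three single bonds, to C4, to C7 and to the trifluoromethyl group. C7 holds four different substituents in the product, namely O8, N5, the phenyl group and the hydrogen, and the drawing gives this centre one definite configuration.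

Electronic energies in the gas phase are used throughout; a reaction energy is the difference between the separate, relaxed molecules of the two sides; the geometries come from B3LYP-D3(BJ)/def2-SVP and stay the same at both levels.

For this step the calculation gives a reaction energy of -34.0 kcal/mol at B3LYP-D3(BJ)/def2-SVP and of -28.0 kcal/mol at B3LYP-D3(BJ)/def2-TZVP: the reaction energy shifts by +6.0 kcal/mol.

Over 74 counted steps of this class, the same change of level shifts the reaction energy by +5.4 kcal/mol in the median, by +4.2 kcal/mol to +6.8 kcal/mol in eight of ten; this step, one of those counted, lies inside that span.

As to a further step of the class, the reaction energy at B3LYP-D3(BJ)/def2-TZVP is estimated as the one at B3LYP-D3(BJ)/def2-SVP plus 5.4 kcal/mol; 1.4 kcal/mol is the margin (how far that span reaches from its median); it is the shift's spread that the margin measures: how near either level comes to the true value is another matter.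

This step by the rule: -34.0 kcal/mol plus 5.4 kcal/mol comes to -28.6 kcal/mol, against -28.0 kcal/mol at B3LYP-D3(BJ)/def2-TZVP; the difference, 0.6 kcal/mol, is inside the margin. With the geometries unchanged, a better level, ωB97M-V/def2-TZVP, gives this step a reaction energy of -40.1 kcal/mol.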